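In `C1CC[C:2]([CH3:3])([N+:6](=[O:8])[O-:1])C1>>C1CC[C:2](=[CH2:3])C1.[N:6](=[O:8])[OH:1]`, H3-O1 has to be made, and H3-C3 and C2-N6 have to be broken. As drawn, from left to right, this step is a five-centre loss of nitrous acid from a nitroalkane.

What is the starting molecule? It is `[CH3:3][C:2]1([N+:6](=[O:8])[O-:1])CCCC1`, a saturated ring of five carbons in which one ring atom, C2, is quaternary. C2 is bonded to its two ring neighbours, to the methyl carbon C3 and to the nitro nitrogen N6. The other four ring carbons are unlabelled and each carries two hydrogens; none of their bonds changes.

What sits at the atoms of the bonds in question? C3 carries three hydrogens, and H3 is one of them. N6 carries a formal positive charge, with a double bond to O8 and a single bond to O1, and O1 carries the formal negative charge. Through the bonds as drawn, a chain runs from H3 by way of C3, C2 and N6 to O1. O8 stands outside that chain and is bonded to N6 alone.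

Which atoms part company? H3-C3 breaks and H3-O1 forms, which passes H3 from carbon to oxygen. C2-N6 breaks, which takes the nitrogen and both its oxygens off the ring.

What is new in the products? The step gives two molecules. In `[CH2:3]=[C:2]1CCCC1`, C3-C2 rises to a double bond, C3 bears two hydrogens, and the ring of five carbons stays intact. In `[O:8]=[N:6][OH:1]`, O1 bears the former H3, and N6 is neutral and bonded to the two oxygens alone.

Both barriers are electronic energies in the gas phase, counted from the reactant at its lowest located minimum, on geometries from B3LYP-D3(BJ)/def2-SVP. This step's barrier reads 41.8 kcal/mol at B3LYP-D3(BJ)/def2-SVP and 44.9 kcal/mol at ωB97M-V/def2-TZVP, a move by +3.1 kcal/mol. For that change the class's median is +3.1 kcal/mol over 37 steps computed alike; eight of ten lie between +2.5 kcal/mol and +3.7 kcal/mol; this step lies inside that span. The barrier at B3LYP-D3(BJ)/def2-SVP with the class's median added came within 0.6 kcal/mol of the barrier at ωB97M-V/def2-TZVP in eight of ten or more of these steps: allow for as much on a next step of the class. For this step the sum is 44.9 kcal/mol and the barrier at ωB97M-V/def2-TZVP 44.9 kcal/mol: 0.0 kcal/mol apart, within the allowance; with nothing added the two barriers lie 3.1 kcal/mol apart; this step is itself among the 37 steps counted.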